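In `N[CH:3]1C[C:4]1(N)[OH:8].[NH:5]=[CH2:7]>>N[CH:3](C[C:4](N)=[O:8])[CH2:7][NH2:5]` the bonds to be made are C3-C7 and N5-H8, and the bonds to be broken are C3-C4 and O8-H8. By its class are meant the steps of two public data sets, computed anew, that share its pattern of bonds formed, broken and changed in order between the same elements.

The ring partner, `N[CH:3]1C[C:4]1(N)[OH:8]`, is a cyclopropane with three ring carbons. C3 carries an amino group and one hydrogen. C4 carries a second amino group and a hydroxyl group, whose oxygen is O8 and whose hydrogen is H8, and it bears no hydrogen on carbon. The third ring member is an unlabelled methylene group bonded to both C3 and C4. The other partner, `[NH:5]=[CH2:7]`, is methanimine: C7 is a carbon with two hydrogens, double-bonded to N5, and N5 bears one hydrogen. Neither molecule carries a formal charge.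

C3-C4 breaks, and that opens the three-membered ring; the methylene group stays bonded to both carbons as a link in a chain. C3 is the ring carbon that gains a new bond, C3-C7, to the imine carbon. O8-H8 breaks and N5-H8 forms, which moves H8 from the oxygen of the ring partner to the nitrogen of the imine. C4-O8 rises to a double bond, and C7-N5 drops to a single bond. The amino groups on C3 and C4 keep their bonds to carbon throughout. At the saddle point the reacting atoms C3, C4, O8, H8, N5 and C7 form a ring of six atoms.

New in the product, `N[CH:3](C[C:4](N)=[O:8])[CH2:7][NH2:5]`, are an open chain with a primary amide group at C4 and an aminomethyl branch on C3, made up of C7 and N5.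

Both barriers are electronic energies in the gas phase, counted from the separated molecules, on geometries from B3LYP-D3(BJ)/def2-SVP. This step's barrier reads 23.5 kcal/mol at B3LYP/def2-SVP and 17.3 kcal/mol at B3LYP-D3(BJ)/def2-SVP, a move by -6.2 kcal/mol. Its class, 130 steps computed alike, has a median of -6.7 kcal/mol for that change, with eight of ten from -8.1 kcal/mol to -5.5 kcal/mol: this step lies inside that span. The barrier at B3LYP/def2-SVP with the class's median added came within 1.4 kcal/mol of the barrier at B3LYP-D3(BJ)/def2-SVP in eight of ten or more of these steps: allow for as much on a next step of the class. This step's own sum, 16.8 kcal/mol, misses its barrier at B3LYP-D3(BJ)/def2-SVP by 0.5 kcal/mol: within the allowance; with nothing added the two barriers lie 6.2 kcal/mol apart; this step is itself among the 130 steps counted.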